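`[CH:5]#[N+:8][NH-:9].C1CC1[C:2]#[CH:1]`

The ring of reacting atoms at the saddle point has five members, C5, N8, N9, C2 and C1, and the step that assembles it is drawn as `[CH:5]#[N+:8][NH-:9].C1CC1[C:2]#[CH:1]>>C1CC1[c:2]1[nH:9][n:8][cH:5][cH:1]1`. As drawn, from left to right, this step is a 1,3-dipolar cycloaddition of a nitrile imine to an alkyne.

One partner, `[CH:5]#[N+:8][NH-:9]`, is a chain of three heavy atoms. C5 stands at one end and bears one hydrogen. A triple bond joins it to N8, which carries the formal positive charge. A single bond joins N8 to N9, which stands at the other end, bears one hydrogen and carries the formal negative charge. The molecule has no substituent beyond those two hydrogens, and its two formal charges cancel, so it is neutral overall.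

The other partner, `C1CC1[C:2]#[CH:1]`, is a terminal alkyne. C1 is the open end of the triple bond and bears one hydrogen. C2 is the inner end and bears a cyclopropyl group, a three-membered carbon ring whose atoms carry no labels and take no part in the listed bond changes.

Two new bonds join the partners. C5-C1 forms between the carbon end of the chain and the terminal carbon of the alkyne. N9-C2 forms between the nitrogen end of the chain and the alkyne carbon that bears the cyclopropyl group. In a drawing of the product with localised bonds, C5-N8 drops to a double bond, and C1-C2 drops to a double bond as well.

The product, `C1CC1[c:2]1[nH:9][n:8][cH:5][cH:1]1`, is a neutral pyrazole: a new five-membered ring of three carbons and two adjacent nitrogens, with the formal charges gone. C5, C1 and N9 each bear one hydrogen, and C2 bears the cyclopropyl group.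

B3LYP-D3(BJ)/def2-SVP for energies, geometries and harmonic frequencies alike, ideal gases at 298.15 K and 1 atm each; in this class two molecules meet at the saddle point, and barriers count from the separated molecules. A Gibbs free energy of activation adds to the electronic barrier the changes in zero-point energy, thermal enthalpy and, times minus the temperature, entropy. The barrier goes from 6.9 kcal/mol in electronic energy to 18.4 kcal/mol in free energy: by +11.5 kcal/mol. The entropy term alone comes to +11.0 kcal/mol: at the saddle point two molecules move as one unit, and free motion has turned into vibration. 108 reactions of the class are counted: their median correction is +12.3 kcal/mol, and four of five run from +11.3 kcal/mol to +13.9 kcal/mol; here it lies inside that range. What to try on a further reaction of the class: add 12.3 kcal/mol, allow a margin of 1.6 kcal/mol; at least four cases in five stayed inside that. Here: 19.2 kcal/mol by the sum, 18.4 kcal/mol by the calculation: 0.8 kcal/mol apart, inside the margin.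

How often such an estimate holds was counted on some computed cases of the class; for further cases it may hold less often.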